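`FC(F)(F)[C:3]#[N+:2][O-:5].c1coc([C:4]#[N:1])n1>>FC(F)(F)[c:3]1[n:2][o:5][c:4](-c2ncco2)[n:1]1`

`C=C[C:3]#[N+:2][O-:5].c1coc([C:4]#[N:1])n1>>C=C[c:3]1[n:2][o:5][c:4](-c2ncco2)[n:1]1`

The two reactions drawn here belong to one class: read from left to right, each is a 1,3-dipolar cycloaddition of a nitrile oxide to a cyano group.

What stays the same in both reactions is the partner that carries the cyano group: an oxazole, a five-membered ring with one oxygen and one nitrogen, bearing the cyano group on the ring carbon between those two atoms. In that cyano group the carbon is C4 and the nitrogen is N1, joined by a triple bond. The other partner in each reaction is a nitrile oxide, a chain of three atoms in which C3 is triply bonded to N2 and N2 is singly bonded to O5; N2 carries a formal positive charge and O5 a formal negative one. Two bonds form, C3-N1 and O5-C4, and the chain closes onto the cyano group as a new five-membered ring. None of the drawn bonds breaks; C3-N2 and N1-C4, triple in the reactants, are double in the product ring. The one group that differs stands directly on C3, an atom that gains a bond: the trifluoromethyl member has a trifluoromethyl group there, and the vinyl member a vinyl group. Each product is an oxadiazole, its ring atoms running C3, N2, O5, C4, N1, with the oxazole ring attached to C4.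

Two barriers that lie 1.0 kcal/mol or less apart count as too close to call; the energies in both media rest on the geometries optimised in the gas phase; both members' barriers are counted from the separated molecules; the barriers are told in electronic energy, all of them at B3LYP-D3(BJ)/def2-SVP. In the gas phase the calculation gives 11.0 kcal/mol for the trifluoromethyl member and 9.1 kcal/mol for the vinyl member: the vinyl member has the lower one, by 1.9 kcal/mol. In a conductor-like polarizable continuum model of toluene, the trifluoromethyl member has a barrier of 12.3 kcal/mol and the vinyl member one of 10.6 kcal/mol: the two lie 1.7 kcal/mol apart, and the vinyl member has the lower barrier. The trifluoromethyl member's barrier moves by +1.3 kcal/mol from the gas phase to the conductor-like model of toluene, the vinyl member's by +1.5 kcal/mol; the gap between the two, counted as the vinyl member's barrier less the trifluoromethyl member's, changes from -1.9 kcal/mol to -1.7 kcal/mol, by 0.2 kcal/mol. With 60 pairs of 45 reactions of this class counted, 2.1 kcal/mol is the median size of a barrier's move and 0.1 kcal/mol that of a gap's; eight of ten gaps move by 0.4 kcal/mol or less; counted over the 44 pairs whose gap is called in the gas phase: the same order in the conductor-like model of toluene in 42, the other order in none, too close to call in 2; this pair is one of those counted. When a further pair of the class is taken up, the gap in the conductor-like model of toluene is estimated as the gap in the gas phase, plus or minus 0.4 kcal/mol in eight cases of ten; a barrier by itself moves by 2.1 kcal/mol in the median, at least twice as far as a gap (0.1 kcal/mol); these numbers leave aside how near the continuum model comes to the truth. This pair's gap moves by 0.2 kcal/mol, within the 0.4 kcal/mol that eight of ten keep; the pair's order holds: the vinyl member has the lower barrier in the gas phase and in the conductor-like model of toluene.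

How often such an estimate holds was counted on some computed cases of the class; for further cases it may hold less often.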